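How high is the barrier for `C[C:2](=[CH2:3])[CH:9]=[O:1].c1coc([CH:7]=[CH2:4])c1>>C[C:2]1=[CH:9][O:1][CH2:4][C@@H:7](c2ccco2)[CH2:3]1`, and what does its transition state look like?

The forecaster reasoned from the structures alone that C3-C7 would be the natural bond to advance. Before we follow that thought, let us read the drawing slowly, atom by atom. As drawn, from left to right, this step is a hetero-Diels-Alder reaction of a heterodiene with an alkene. Partner A is `[CH2:3]=[C:2](C)[CH:9]=[O:1]`, which bears O1, C2, C3 and C9, and partner B is `[CH2:4]=[CH:7]c1ccco1`, which bears C4 and C7. In partner A, O1 is the carbonyl oxygen on C9, C2 carries a methyl group, and C3 is the methylene end of the double bond on C2. In partner B, C7 bears the furan ring and C4 is the methylene end of the vinyl group. Two bonds form, C3-C7 and O1-C4, and a six-membered ring closes. In the same step C9-O1, C3-C2 and C7-C4 each drop to a single bond, and C2-C9 rises to a double bond.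

Now back to the forecaster's thought. The forecaster reasoned that the furan ring could stabilise any charge or radical-like character developing at C7. It pictured C3 as the electron-poor carbon of partner A. The forecaster judged oxygen to be a weak terminus in this kind of ring closure. It thought C4 would have little to pull it in. The forecaster expected C3-C7 to be well on its way at the transition state and O1-C4 to be still stretched out. Then the forecaster reasoned that one advanced bond and one long bond would place the transition state midway along the path. For the height of the barrier, the forecaster judged both partners to be only modestly activated. It also reckoned with the cost of bringing two molecules together, and from these grounds it settled on a single figure.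

Now let us see what the calculation has to say, one question at a time. The path studied is the endo one, and its reacting atoms form a ring of six atoms at the transition state. The calculation locates a saddle point with a single imaginary frequency of 526i cm-1, and the path runs in one stage.

Take the lengths, beginning from the finished ring, which has C3-C7 measuring 1.54 Å at the product end of the path and O1-C4 measuring 1.42 Å. Now step back to the saddle point and take the carbon-carbon bond. The optimised structure has C3-C7 measuring 2.15 Å at the transition state. The forecast of 2.15 Å for C3-C7 came out exactly right, which counts as a hit. Now the carbon-oxygen bond, with O1-C4 measuring 1.96 Å. The forecast of 2.55 Å for O1-C4 came out 0.59 Å too long.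

How far have the bonds come at that point? The bond orders are of Wiberg's kind, in the IAO basis and the charges are IAO charges, at B3LYP-D3(BJ)/def2-SVP. The two new bonds show a bond order of 0.40 for C3-C7 at the transition state and a bond order of 0.43 for O1-C4. Within partner A the computed structure has a bond order of 1.40 for C3-C2, a bond order of 1.45 for C9-O1 and a bond order of 1.37 for C2-C9. The vinyl group of partner B shows a bond order of 1.38 for C7-C4. Put as progress, C3-C7 has made 41% of its change in bond order, and O1-C4 has made 45% of its change in bond order. On average the two forming bonds stand at 43% of their change in bond order. At the transition state, O1-C4 and C3-C7 are about equally far along. The blind forecast that the transition state would be central holds: the transition state is central.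

Which orbitals face each other across the forming ring? The gap from the HOMO of partner B to the LUMO of partner A at B3LYP-D3(BJ)/def2-SVP, 4.0 eV, is smaller than the gap from the HOMO of partner A to the LUMO of partner B at B3LYP-D3(BJ)/def2-SVP, 6.1 eV.

That leaves the energy, the other half of your question. Energies are given in free energy (harmonic, 1 M) at M06-2X/def2-TZVP//B3LYP-D3(BJ)/def2-SVP in the gas phase and a barrier is counted from the separated molecules, unless something else is named. For the step as a whole the calculation has a -9.1 kcal/mol reaction energy at M06-2X/def2-TZVP//B3LYP-D3(BJ)/def2-SVP in the gas phase, in free energy (harmonic, 1 M), between the separate, relaxed molecules of the two sides. Now the climb itself. The barrier in free energy (harmonic, 1 M) above the separated molecules in the gas phase, always with the saddle point and the minima on both sides as optimised at B3LYP-D3(BJ)/def2-SVP, comes to 34.2 kcal/mol at B3LYP-D3(BJ)/def2-SVP, 38.0 kcal/mol at B3LYP-D3(BJ)/def2-TZVP, 38.4 kcal/mol at M06-2X/6-311+G(d,p), 40.0 kcal/mol at ωB97X-D/6-311+G(d,p) and 39.8 kcal/mol at M06-2X/def2-TZVP. The blind forecast of 29.0 kcal/mol for the barrier in free energy (harmonic, 1 M) above the separated molecules at M06-2X/def2-TZVP//B3LYP-D3(BJ)/def2-SVP in the gas phase came out 10.8 kcal/mol too low.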